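`COC(=O)C[n:6]1[n:7][c:9](C)[o:2][c:4]1=O>>COC(=O)C[N-:6][N+:7]#[C:9]C.O=[C:4]=[O:2]`

`C[c:9]1[n:7][n:6](Cc2ccccc2)[c:4](=O)[o:2]1>>C[C:9]#[N+:7][N-:6]Cc1ccccc1.O=[C:4]=[O:2]`

The pair shown is made of two reactions of a single class: from left to right as drawn, a loss of carbon dioxide from a 1,3,4-oxadiazol-2(3H)-one to a nitrile imine each time.

The (methoxycarbonyl)methyl member and the benzyl member share one ring on the left-hand side: five atoms, N6, N7, C9, O2 and C4, with a methyl group on C9 and a carbonyl oxygen on C4. On the right-hand side of each stand two molecules, carbon dioxide and an open chain. The carbon dioxide holds C4, O2 and the carbonyl oxygen. The chain links the methyl group, C9, N7 and N6 in that order, with a positive formal charge on N7 and a negative one on N6. Two ring bonds are gone on the right-hand side: C9-O2 and N6-C4. C4-O2, a single bond in the ring, is a double bond in carbon dioxide. C9-N7, a double bond in the ring, is a triple bond in the chain. The group that is changed is the one on N6. In the (methoxycarbonyl)methyl member it is a methylene carbon bearing the ester group; in the benzyl member it is a methylene carbon bearing a phenyl ring. On both sides of each reaction this group stands on N6, one of the atoms whose bonds change.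

The structures of reactants and products were optimised once, at B3LYP-D3(BJ)/def2-SVP, and their harmonic frequencies come from that level too; one definition serves both members: right-hand side less left-hand side, taken between the separate, relaxed molecules of the two sides; a difference of 1.0 kcal/mol or less is too close to call; above that, the lower reaction energy is the more negative or less positive one; neither the level nor the medium changes: each number is a reaction energy at B3LYP-D3(BJ)/def2-SVP in the gas phase; free energy is meant at 298.15 K, with each molecule as an ideal gas at 1 atm; two product molecules have more free motion than the one reactant had, and only the free energy counts that gain of entropy.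

The reaction energies in electronic energy are 48.3 kcal/mol (the (methoxycarbonyl)methyl member) and 49.9 kcal/mol (the benzyl member); the difference comes to 1.6 kcal/mol, and the lower value belongs to the (methoxycarbonyl)methyl member.

The (methoxycarbonyl)methyl member's reaction energy in free energy amounts to 32.6 kcal/mol, the benzyl member's to 33.2 kcal/mol: too close to call, the difference being 0.6 kcal/mol.

The difference, the benzyl member's reaction energy less the (methoxycarbonyl)methyl member's, is what a formal exchange would cost or give: the benzyl member's reaction forwards together with the (methoxycarbonyl)methyl member's backwards.

From electronic energy to free energy, -15.7 kcal/mol is the shift of the (methoxycarbonyl)methyl member's reaction energy and -16.7 kcal/mol that of the benzyl member's; that takes the difference from +1.6 kcal/mol to +0.6 kcal/mol: a change of 1.0 kcal/mol.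

In this class, where 86 pairs of 41 reactions are counted, the median shift of a reaction energy is 16.4 kcal/mol in size, the median change of a difference 0.3 kcal/mol; eight in ten differences change by 0.7 kcal/mol or less; a lower member can be named in electronic energy in 49 pairs: in free energy the same member is lower in 44, the other in none, and the call is too close in 5; this pair was itself counted.

In the case of one more pair from this class, the difference in electronic energy is kept as the estimate in free energy, with 0.7 kcal/mol either way covering eight cases out of ten; the ranking is kept in 44 of 49 ranked pairs; for a single reaction energy the median shift is 16.4 kcal/mol, two times the difference's 0.3 kcal/mol or more; what is measured is the change of the kind of energy, not the error of the harmonic treatment.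

In this pair the difference changes by 1.0 kcal/mol, outside the rule's 0.7 kcal/mol; the ranking that can be given in electronic energy, with the (methoxycarbonyl)methyl member lower, is too close to call in free energy.

How often such an estimate holds was counted on some computed cases of the class; for further cases it may hold less often.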